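Look at the reaction as drawn: `O/[CH:6]=[CH:3]\[CH3:9].CC1(N)[N:2]=[CH:1]1>>CC1(N)[NH:2][CH:1]1[CH:6](O)[CH:3]=[CH2:9]`. What sits on the reacting atoms? C6 carries a hydroxyl group and is doubly bonded to C3, and C3 carries the methyl group whose carbon is C9. On the other partner, C1 and N2 are joined by a double bond inside a three-membered ring, and the third ring atom, next to both, carries a methyl group and an amino group.

Which bonds must change? C1-C6 forms and N2-H9 forms, while C9-H9 breaks. C6-C3 drops to a single bond, C9-C3 rises to a double bond, and C1-N2 drops to a single bond. At the saddle point the reacting atoms form a ring of six atoms.

A barrier is always a barrier at some level. The saddle point and the minima on both sides were optimised at B3LYP-D3(BJ)/def2-SVP in gas phase, and every other level here is a single point on those geometries. Two questions are open. How high is the barrier at each level? And how far does each single point stand from the geometry's own level?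

What follows is electronic energy at B3LYP-D3(BJ)/def2-SVP in the gas phase wherever nothing else is named, with each barrier counted from the separated molecules. The starting figure is a barrier of 16.9 kcal/mol in electronic energy above the separated molecules at B3LYP-D3(BJ)/def2-SVP in the gas phase.

What do the single points give? Next comes a barrier of 24.7 kcal/mol in electronic energy above the separated molecules at B3LYP/def2-SVP//B3LYP-D3(BJ)/def2-SVP in the gas phase. Then you have a barrier of 26.0 kcal/mol in electronic energy above the separated molecules at M06-2X/def2-TZVP//B3LYP-D3(BJ)/def2-SVP in the gas phase. The third single point brings a barrier of 27.3 kcal/mol in electronic energy above the separated molecules at ωB97M-V/def2-TZVP//B3LYP-D3(BJ)/def2-SVP in the gas phase.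

Now measure each one against the geometry's own level, in the same order. Set against B3LYP-D3(BJ)/def2-SVP, B3LYP/def2-SVP//B3LYP-D3(BJ)/def2-SVP raises the barrier, counted from the separated molecules, by 7.8 kcal/mol, both in electronic energy in the gas phase. Next in line, set against B3LYP-D3(BJ)/def2-SVP, M06-2X/def2-TZVP//B3LYP-D3(BJ)/def2-SVP raises the barrier, counted from the separated molecules, by 9.1 kcal/mol, both in electronic energy in the gas phase. And the third single point? Set against B3LYP-D3(BJ)/def2-SVP, ωB97M-V/def2-TZVP//B3LYP-D3(BJ)/def2-SVP raises the barrier, counted from the separated molecules, by 10.4 kcal/mol, both in electronic energy in the gas phase.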